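The bonds to be made and broken are named by the atom labels in the reaction as drawn: `CC(=O)/[CH:3]=[N+:8](\C)[CH2-:1].FC(F)(F)[C:9]#[CH:6]>>CC(=O)[C@@H:3]1[N:8](C)[CH2:1][CH:6]=[C:9]1C(F)(F)F`. The step drawn here, read from left to right, is a 1,3-dipolar cycloaddition of an azomethine ylide to an alkyne. Two bonds form, C3-C9 and C1-C6, and each joins a carbon of the ylide to a carbon of the alkyne. No two atoms bonded on the left part company on the right. The ylide `CC(=O)/[CH:3]=[N+:8](\C)[CH2-:1]` is an open molecule whose reacting end atoms are C1 and C3, with N8 between them. C1 is a methylene end with a formal negative charge, and N8 has the formal positive charge. The alkyne `FC(F)(F)[C:9]#[CH:6]` is a small molecule with a carbon-carbon triple bond at the end of the chain. C3-C9 links the ylide carbon bearing the acetyl group to the alkyne carbon bearing the trifluoromethyl group. C1-C6 links the methylene end to the terminal alkyne carbon, which bears a hydrogen. C9-C6, a triple bond on the left, is a double bond on the right. The carbon-nitrogen double bond of the ylide is a single bond in the product, and the two formal charges are gone. The product `CC(=O)[C@@H:3]1[N:8](C)[CH2:1][CH:6]=[C:9]1C(F)(F)F` is a single neutral molecule, a five-membered ring holding one nitrogen. C3 is a stereocentre there, drawn with one configuration. Each reaction energy is the difference between the separate, relaxed molecules of the two sides: what the product side has, less what the reactant side has; the level is B3LYP-D3(BJ)/def2-SVP in the gas phase, for geometries and harmonic frequencies too; throughout this class two molecules become one. This step has an electronic reaction energy of -78.8 kcal/mol; with zero-point energy it stands at -74.8 kcal/mol: a correction of +4.0 kcal/mol. Zero-point energy is what vibrations hold even at absolute zero; two molecules end as one, so free motion has turned into further vibrations, and the product side holds more zero-point energy. Over all 22,029 computed steps in which two molecules become one, whatever their class, none larger than 28 non-hydrogen atoms, the corrections centre on a median of +4.5 kcal/mol, with four in five between +3.4 kcal/mol and +5.6 kcal/mol; a step of an unknown class can go by this: add 4.5 kcal/mol to its electronic reaction energy, give or take 1.1 kcal/mol. That count is mostly of cycloadditions, though, and a whole class of any kind can lie outside its margin. In this class by itself 482 steps are counted: a median correction of +4.8 kcal/mol, with four in five from +4.2 kcal/mol to +5.8 kcal/mol; this step lies under that range. For a further step of the class: add 4.8 kcal/mol to its electronic reaction energy to obtain the one with zero-point energy; margin 1.0 kcal/mol, that range's farthest reach from its median; the two margins come from how far the corrections scatter; the error of the level itself is in neither. On this step, by the count of molecules alone, -78.8 kcal/mol plus 4.5 kcal/mol gives -74.3 kcal/mol, 0.5 kcal/mol from the computed -74.8 kcal/mol: inside the count's margin of 1.1 kcal/mol. With the class's median instead, -78.8 kcal/mol plus 4.8 kcal/mol makes -74.0 kcal/mol, 0.8 kcal/mol away from the computed -74.8 kcal/mol, inside the class's margin of 1.0 kcal/mol; here the coarser rule comes nearer; since the class's margin is the longer side of the class's range, a step beyond the end nearer the median can still lie inside that margin.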